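In `C[CH:9]=[N+:5]=[N-:2].CC[CH:7]=[S:4]>>CC[C@H:7]1[N:2]=[N:5][C@@H:9](C)[S:4]1` two bonds have to be made, C9-S4 and N2-C7. C9-N5 drops to a single bond, and S4-C7 drops to a single bond. The step drawn here, read from left to right, is a 1,3-dipolar cycloaddition of a diazo compound to a thiocarbonyl group.

Partner A is `C[CH:9]=[N+:5]=[N-:2]`, which bears N2, N5 and C9, and partner B is `CC[CH:7]=[S:4]`, which bears S4 and C7. C9 carries a methyl group and one hydrogen, N5 stands between C9 and N2, and N2 is the terminal nitrogen. C7 carries an ethyl group and one hydrogen, and S4 is the other end of its double bond. N5-N2 is drawn double in partner A and again in the product.

The product `CC[C@H:7]1[N:2]=[N:5][C@@H:9](C)[S:4]1` is a five-membered ring. In it S4 bridges the two ring carbons, C9 with its methyl group and C7 with its ethyl group, while the two nitrogens stay bonded to each other.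

The new bonds differ in kind: one joins carbon to sulfur, the other nitrogen to carbon. How long are they at the saddle point? The optimised structure has 2.50 Å for C9-S4 and 2.29 Å for N2-C7 at the transition state. A scale for these lengths comes from the ring itself, with C9-S4 measuring 1.85 Å at the product end of the path and N2-C7 measuring 1.47 Å.

Do two bonds of different kinds form in step, or does one run ahead? Bond orders are Wiberg bond orders in the IAO basis and charges are IAO charges, at B3LYP-D3(BJ)/def2-SVP. Here the bond order of C9-S4 at the transition state, 0.30, and that of N2-C7, 0.29, are about the same. C9-S4 has covered 28% of the way to its product bond order at the transition state, and N2-C7 has covered 26% of the way to its product bond order. In the calculation C9-S4 and N2-C7 are about equally far along at the transition state, and along the path C9-S4 and N2-C7 change together. The path has a single stage.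

Where between the two ends of the path does this structure stand? On average the two forming bonds stand at 27% of their change in bond order at the transition state, and this is an early transition state. The bonds drawn double in the partners appear in the same structure with a bond order of 1.35 for C9-N5 at the transition state, a bond order of 1.59 for S4-C7 and a bond order of 2.27 for N5-N2.

Which partner gives electrons as the two molecules meet? Partner A has given up 0.18 e of charge at the transition state, and partner B has taken up 0.18 e of charge at the transition state. Among the frontier orbitals, the gap from the HOMO of partner A to the LUMO of partner B at B3LYP-D3(BJ)/def2-SVP, 3.6 eV, is smaller than the gap from the HOMO of partner B to the LUMO of partner A at B3LYP-D3(BJ)/def2-SVP, 4.8 eV.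

What does it cost to bend each partner into its shape at the saddle point? The level is ωB97M-V/def2-TZVP//B3LYP-D3(BJ)/def2-SVP in the gas phase and the energies are given in electronic energy with zero-point energy, unless something else is named; a barrier is counted from the separated molecules. For the bending itself, the electronic distortion energy of partner A at B3LYP-D3(BJ)/def2-SVP in the gas phase, 11.6 kcal/mol, is larger than that of partner B, 4.2 kcal/mol. Set against this cost stands an electronic interaction energy of -18.4 kcal/mol between the two distorted partners at the transition state at B3LYP-D3(BJ)/def2-SVP in the gas phase.

How high is the climb from the separated molecules? The calculation finds a barrier in electronic energy with zero-point energy above the separated molecules at ωB97M-V/def2-TZVP//B3LYP-D3(BJ)/def2-SVP in the gas phase that comes to 2.1 kcal/mol.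

And where does the step end, once the ring has closed? The path arrives at the ring with a reaction energy of -37.3 kcal/mol in electronic energy with zero-point energy between the separate, relaxed molecules of the two sides at ωB97M-V/def2-TZVP//B3LYP-D3(BJ)/def2-SVP in the gas phase.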